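Which bonds change in `C[C:4](F)=[C:8]=O.C1C[CH:5]=[CH:7]1>>C[C@@:4]1(F)[C:8](=O)[C@@H:7]2CC[C@H:5]12`, and how high is the barrier of this step?

The left-hand molecule is a ketene. C4 carries a methyl group and a fluorine atom and is joined by a double bond to C8. C8 carries the oxygen atom, also by a double bond, so two double bonds stand in a row at C8. The right-hand molecule is cyclobutene, which holds a four-membered ring with one double bond. C5 and C7 are the two ends of that double bond. Each carries one hydrogen atom and one ring methylene group, and the two methylene groups are bonded to each other. C5 and C7 carry the same groups, so the labels serve to mark which alkene carbon meets which ketene carbon.

Now read across to the product. C4 is bonded to C5, and C8 is bonded to C7. Two bonds therefore form in the same step, C4-C5 and C8-C7. C4-C8 drops to a single bond, and C7-C5 drops to a single bond as well. The carbon-oxygen double bond stands on both sides of the arrow, so C8 ends up as a ketone carbon. C4 keeps its methyl group and its fluorine atom and now has four single bonds. The product holds two four-membered rings that share one carbon-carbon bond, and one of these rings is a cyclobutanone. The shared bond is C7-C5.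

What remains is the height of the barrier on the way to this bicyclic ketone.

No structure was relaxed in a solvent: each number there rests on single points at the gas-phase geometries and is set against the gas phase; energies are electronic, at B3LYP-D3(BJ)/def2-SVP, the barrier counted from the complex of the two partners; 0.5 kcal/mol or less counts as about the same. The calculation finds a barrier of 13.3 kcal/mol in the gas phase for this step. For acetonitrile, the conductor-like model lowers the barrier by 3.4 kcal/mol; SMD lowers it by 3.1 kcal/mol. For toluene, the conductor-like model lowers the barrier by 1.8 kcal/mol; SMD lowers it by 1.6 kcal/mol. In the conductor-like model the barrier comes out 1.6 kcal/mol lower in acetonitrile than in toluene. By charge is meant the IAO charge. The labelled atoms are C4 and C8 of the ketene and C5 and C7 of the cyclobutene ring as drawn: C4-C5 and C8-C7 form, and C4-C8 and C7-C5 each drop to a single bond. At the transition state the labelled atoms bear 0.15 e less charge, signs aside, than at the reactant end of the path. Of every 100 steps computed alike whose labelled atoms bear over 0.10 e less charge, signs aside, at the transition state, acetonitrile in the conductor-like model lowers the barrier in 31, leaves it about the same in 37 and raises it in 32: this step is one of the 31 with the lower barrier; in SMD acetonitrile lowers this step's barrier.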